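The forecaster had the drawn structures in front of it, along with the bonds that change. It saw no energy, no distance, no charge and no orbital from any calculation. On the page stood `C[C:2]([CH:3]=[CH2:6])=[CH2:9].O=C[C:1](F)=[CH2:5]>>C[C:2]1=[CH:3][CH2:6][CH2:5][C@@:1](F)(C=O)[CH2:9]1`. The step drawn here, read from left to right, is a Diels-Alder reaction. Partner A is `[CH2:6]=[CH:3][C:2](=[CH2:9])C`, which bears C2, C3, C6 and C9, and partner B is `[CH2:5]=[C:1](F)C=O`, which bears C1 and C5.

Here is what anyone can read off the drawing. The methyl group stands on C2, and C6 and C9 are the two methylene ends of partner A. C5 is the bare methylene end of partner B, and C1 carries the fluorine and the formyl group. Two bonds form, C6-C5 and C9-C1, and the product has a six-membered ring. C2-C3 rises to a double bond, while C6-C3, C2-C9 and C5-C1 each drop to a single bond.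

From these structures the forecaster reasoned that the aldehyde group would pull electron density out of C5 and C1. The forecaster assumed that partner A would supply the electrons. The forecaster expected C5 to carry the larger share of the empty orbital of partner B, so C6 should reach it early and closely. The forecaster thought that C1 would have the smaller orbital lobe, and it reasoned that this lobe and the two groups on C1 should hold C9-C1 back. The forecaster pictured a transition state in which C9-C1 would be clearly the longer of the two forming bonds. The forecaster argued that the methyl group on C2 would pair the more electron-rich end of partner A with the less electrophilic carbon of partner B, and that this pairing should raise the barrier. The forecaster judged that the fluorine would change the overall picture only slightly. The forecaster inferred an early transition state, since the forming bonds should still be long and partner A should be only mildly distorted.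

Now the calculation, starting with the height of the climb. Unless something else is named, an energy here is an electronic energy at ωB97M-V/def2-TZVP on geometries from B3LYP-D3(BJ)/def2-SVP in the gas phase and a barrier is counted from the separated molecules. The path computed for this step runs through the exo saddle point. For a first figure there is a 10.4 kcal/mol barrier in electronic energy above the separated molecules at B3LYP-D3(BJ)/def2-SVP in the gas phase. The main figure is an 18.1 kcal/mol barrier in electronic energy above the separated molecules at ωB97M-V/def2-TZVP//B3LYP-D3(BJ)/def2-SVP in the gas phase. The blind forecast of 22.0 kcal/mol for the barrier in electronic energy above the separated molecules at ωB97M-V/def2-TZVP//B3LYP-D3(BJ)/def2-SVP in the gas phase lies 3.9 kcal/mol over the calculated value.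

For the whole step the calculation has a reaction energy of -50.1 kcal/mol in electronic energy between the separate, relaxed molecules of the two sides at ωB97M-V/def2-TZVP//B3LYP-D3(BJ)/def2-SVP in the gas phase. The cost of reshaping the two molecules comes next: the electronic distortion energy of partner A at B3LYP-D3(BJ)/def2-SVP in the gas phase, 18.8 kcal/mol, is larger than that of partner B, 9.7 kcal/mol. Once in those shapes, the two partners meet with an electronic interaction energy of -18.0 kcal/mol between the two distorted partners at the transition state at B3LYP-D3(BJ)/def2-SVP in the gas phase.

Then the geometry of the two new bonds. The optimised structures have a C6-C5 distance of 1.55 Å at the product end of the path and a C6-C5 distance of 2.06 Å at the transition state. The forecast of 2.12 Å for C6-C5 is 0.06 Å longer than the calculated value and counts as a hit. The other new bond comes out with a C9-C1 distance of 1.54 Å at the product end of the path and a C9-C1 distance of 2.53 Å at the transition state. The forecast of 2.55 Å for C9-C1 is 0.02 Å longer than the calculated value and counts as a hit.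

How far along is the transition state? Bond orders are Wiberg bond orders in the IAO basis and charges are IAO charges, at B3LYP-D3(BJ)/def2-SVP. The two new bonds stand at a C6-C5 bond order of 0.47 at the transition state and a C9-C1 bond order of 0.21. Inside partner A the same structure has a C3-C2 bond order of 1.33, a C6-C3 bond order of 1.45 and a C2-C9 bond order of 1.55. Inside partner B there is a C5-C1 bond order of 1.41. C6-C5 has covered 47% of the way to its product bond order, and C9-C1 has covered 22% of the way to its product bond order. The two forming bonds have made 34% of their change in bond order on average. The blind forecast that the transition state would be early holds: the transition state is early.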